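`C[S@:4](=[O:9])[C:5]1(C2CCCC2)CC[CH2:1]1>>C[S:4][OH:9].C1CCC([C:5]2=[CH:1]CC2)C1`

`C[S@@:4](=[O:9])[C:5]1(c2c(F)c(F)c(F)c(F)c2F)CC[CH2:1]1>>C[S:4][OH:9].Fc1c(F)c(F)c([C:5]2=[CH:1]CC2)c(F)c1F`

The pair shown is made of two reactions of a single class: each time, from left to right as drawn, a sulfoxide syn elimination.

One swap separates the two: C5 carries a cyclopentyl group in the cyclopentyl member and a pentafluorophenyl group in the pentafluorophenyl member.

Left-hand side, both members: one molecule, a sulfoxide. S4 holds a methyl group and O9, and it is bonded to C5. C5 belongs to a four-membered carbon ring, and its ring neighbour C1 holds H1.

Right-hand side, both members: two separate molecules. One is the sulfur fragment, with the methyl group on S4, S4 bonded to O9, and O9 bonded to the former H1. The other is a cyclobutene that holds the changed group on C5.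

Bond changes, same for both members: H1-O9 is the new bond. H1-C1 is lost, and C5-S4 is lost. C1-C5 rises to a double bond, the ring double bond of the cyclobutene, and S4-O9 drops to a single bond.

Where the changed group sits: directly on C5, on both sides. On the left-hand side, C5 is the carbon bonded to S4. On the right-hand side, it is one end of the double bond to C1. The atom joining the group to C5 is a carbon of a five-membered saturated ring in the cyclopentyl member. In the pentafluorophenyl member it is the one carbon of a six-membered ring that bears no fluorine; the other five ring carbons each bear one.

Lower means further towards the negative; at 1.0 kcal/mol or less apart, two reaction energies are too close to call; right-hand side less left-hand side, taken between the separate, relaxed molecules of the two sides: that is either member's reaction energy; gas phase and electronic energy are common to the four reaction energies; the four numbers rest on the structures optimised at B3LYP-D3(BJ)/def2-SVP. The reaction energies at B3LYP-D3(BJ)/def2-SVP are 17.7 kcal/mol (the cyclopentyl member) and 13.7 kcal/mol (the pentafluorophenyl member), so that the pentafluorophenyl member lies 4.0 kcal/mol lower. At B3LYP-D3(BJ)/def2-TZVP the reaction energy of the cyclopentyl member is 22.1 kcal/mol and that of the pentafluorophenyl member 18.1 kcal/mol: the pentafluorophenyl member is lower in reaction energy by 4.0 kcal/mol. On paper, the pentafluorophenyl member's reaction forwards and the cyclopentyl member's backwards add up to an exchange, whose energy is the pentafluorophenyl member's reaction energy less the cyclopentyl member's. On going from B3LYP-D3(BJ)/def2-SVP to B3LYP-D3(BJ)/def2-TZVP the reaction energy of the cyclopentyl member shifts by +4.4 kcal/mol, the one of the pentafluorophenyl member by +4.4 kcal/mol; the difference is -4.0 kcal/mol both times: unchanged to the tenth. From 76 reactions of this class 80 pairs were formed and counted: this change of level shifts a reaction energy by 5.0 kcal/mol and the difference within a pair by 0.7 kcal/mol, median sizes; in eight pairs out of ten the difference changes by at most 1.2 kcal/mol; a lower member is named at B3LYP-D3(BJ)/def2-SVP in 46 pairs; at B3LYP-D3(BJ)/def2-TZVP that member stays lower in 41, gives way in none, and the call is too close in 5; this pair is one of the pairs counted for the class. If a pair is a new one of this class, the difference at B3LYP-D3(BJ)/def2-SVP is kept as the estimate at B3LYP-D3(BJ)/def2-TZVP, with 1.2 kcal/mol either way covering eight cases out of ten; of the 46 ranked pairs the ranking survives in 41; a difference changes by 0.7 kcal/mol in the median, a reaction energy on its own shifts by 5.0 kcal/mol: at least twice as much; the counts compare one setting with the other and give no verdict on either level. In this pair the difference is the same to the tenth at both settings, within the rule's 1.2 kcal/mol; at B3LYP-D3(BJ)/def2-SVP as at B3LYP-D3(BJ)/def2-TZVP, the lower reaction energy belongs to the pentafluorophenyl member.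

How often such an estimate holds was counted on some computed cases of the class; for further cases it may hold less often.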